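`[Rh+2:5]<-1<-2<-3<-4(<-[c]5(C)[c-]4(C)[c]3([c]1(C)[c]52C)C)([O:4]C(C)=[O:1])<-[n:3]1c(-c2[cH:6]cccc2)cc([C@@H]2COC3(O2)CCCCC3)nc1C1CC1`

The pyrimidine stays whole on both sides of this step. N3 stays on Rh5, O4 stays on Rh5, the cyclopropyl group stays beside N3, and the ketal stays on the far side of that ring. Here is the step: `[Rh+2:5]<-1<-2<-3<-4(<-[c]5(C)[c-]4(C)[c]3([c]1(C)[c]52C)C)([O:4]C(C)=[O:1])<-[n:3]1c(-c2[cH:6]cccc2)cc([C@@H]2COC3(O2)CCCCC3)nc1C1CC1>>[Rh+2:5]<-1<-2<-3<-4<-5([c:6]6ccccc6-c6[n:3]5c(nc(c6)[C@H]5OC6(OC5)CCCCC6)C5CC5)(<-[O:4]=C([OH:1])C)<-[c]5([c]4([c]1([c]3([c-]25C)C)C)C)C`. What sits on the metal? The ligands on Rh5 at the start include pentamethylcyclopentadienyl and acetate. N3 is there too, from the pyrimidine. The start is the form with one carboxylate arm free, and the cost of reaching it from the chelate is not counted. At the start C6 is within reach of Rh5, a contact that is not drawn. What happens here is a carbon-hydrogen cleavage at rhodium in which a bound carboxylate takes the hydrogen. As drawn, Rh5-C6 and H6-O1 form, and C6-H6 breaks. The system bears a single positive charge overall, with no counterion. I keep in mind where the numbers come from. OrbMol v2 (a neural network potential) provided both geometries and energies.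

The forecaster had the kind of step, the drawing and a short note on the start, and no number. It judged the start to be well along the path, with N3 holding the metal, the acetate held through O4 alone and C6 touching rhodium, so the costly opening of the acetate and turning of the aryl ring had been paid before the zero of energy. What remained was carrying H6 from C6 to the free carbonyl oxygen O1, and it took the cationic rhodium centre to be strongly electrophilic, acidifying the C6-H6 bond, with acetate a competent internal base. The electron-rich methylated ring pushed density to the metal and crowded it slightly, yet it was thought to steady the cationic saddle, while the cyclopropyl group beside N3 tilted the aryl ring and slightly disfavoured the planar metallacycle without changing the mechanism, and the remote ketal was a spectator. All this pointed to a modest barrier. The saddle was pictured as fairly central, with the bond from Rh5 to C6 nearly formed, C6-H6 stretched and H6 shared with O1. Acetic acid, held through O4, was a weaker donor than anionic acetate, but relieved charge separation and the strong metal-aryl bond were taken to compensate, so the step was called mildly downhill.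

Now the calculation. OrbMol v2 imitates ωB97M-V/def2-TZVPD; a small network trained at that level on similar steps corrected the electronic energies. The electronic energies include no zero-point energy, and a hydrogen moves in this step. Barriers start from the starting minimum, as gas-phase electronic energy. I read off a barrier of 6.8 kcal/mol. The barrier is that of a single initial conformer. The guess for the barrier, 10.5 kcal/mol, ended up 3.7 kcal/mol too high. The end lies 8.7 kcal/mol below the start, which leaves 15.5 kcal/mol for the reverse step. For the end minus the start the forecast was -4.0 kcal/mol, 4.7 kcal/mol too high.

Now the geometry, starting with the new bond. At the transition state Rh5-C6 measures 2.22 Å; it is 2.59 Å before the step and 2.04 Å after the step. The guess of 2.19 Å for Rh5-C6 at the saddle point proved 0.03 Å too short. Then the moving hydrogen. C6-H6 is 1.10 Å before the step and 1.34 Å in the transition structure. For C6-H6 at the transition state the forecast came to 1.33 Å, 0.01 Å too short. H6-O1 moves from 1.32 Å at the saddle point to 0.98 Å after the step. The angle C6-H6-O1 is 165° at the saddle point. What about the atoms that stay on the metal? Rh5-N3 passes from 2.14 Å before the step to 2.12 Å at the saddle point and to 2.11 Å after the step. Rh5-O4 goes from 2.05 Å before the step to 2.10 Å at the transition state and to 2.18 Å after the step. The angle N3-Rh5-C6 is 77° at the saddle point and 78° after the step. The angle O4-Rh5-C6 measures 101° in the transition state.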